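A: Here is the step: `CCOC(=O)[C:9]([CH:3]=[CH2:7])=[N+:4]=[N-:5]>>CCOC(=O)[C:9]1=[CH:3][CH2:7][N:5]=[N:4]1`. C9 carries the ester group and the diazo nitrogens, with N4 bound to it and N5 at the end. C3 stands next to C9, and C7 is the methylene end of the vinyl group.

B: Which atoms have to meet?

A: The chain runs C7, C3, C9, N4, N5, and its two ends are the atoms that meet. C7-N5 is the new bond. C3-C9 rises to a double bond, and C7-C3 and C9-N4 each drop to a single bond. N4 and N5 are joined by a double bond on both sides as drawn. The reactant has a formal positive charge on N4 and a formal negative charge on N5, and the product has no formal charges. The drawn product has a five-membered ring, and the ester group stays on C9.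

B: As drawn, from left to right, this step is a 1,5-electrocyclisation of a vinyldiazo compound to a 3H-pyrazole.

A: Then the open questions are about energy. How high is the saddle point? And when people quote the barrier, which number do they mean?

B: Fix the convention before any value: barriers are counted from the reactant at its lowest located minimum; unless something else is named they are given in electronic energy, in the gas phase, at ωB97M-V/def2-TZVP//B3LYP-D3(BJ)/def2-SVP.

A: The calculation finds a barrier of 29.0 kcal/mol in electronic energy above the reactant at its lowest located minimum at ωB97M-V/def2-TZVP//B3LYP-D3(BJ)/def2-SVP in the gas phase.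

B: That is the barrier at one level. What do other levels make of the same structures?

A: On the geometries optimised at B3LYP-D3(BJ)/def2-SVP, the saddle point's and those of the minima on both sides, the barrier in electronic energy above the reactant at its lowest located minimum in the gas phase comes to 29.1 kcal/mol at B3LYP-D3(BJ)/def2-SVP, 28.0 kcal/mol at PBE0-D3(BJ)/def2-TZVP, 29.9 kcal/mol at ωB97X-D/6-311+G(d,p) and 29.0 kcal/mol at ωB97M-V/def2-TZVP.

B: And the shifts?

A: In electronic energy in the gas phase, the change from B3LYP-D3(BJ)/def2-SVP to PBE0-D3(BJ)/def2-TZVP//B3LYP-D3(BJ)/def2-SVP lowers the barrier, counted from the reactant at its lowest located minimum, by 1.1 kcal/mol.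

B: And the next one?

A: In electronic energy in the gas phase, the change from B3LYP-D3(BJ)/def2-SVP to ωB97X-D/6-311+G(d,p)//B3LYP-D3(BJ)/def2-SVP moves the barrier, counted from the reactant at its lowest located minimum, by 0.8 kcal/mol, which counts as about the same.

B: Where does the step lead, then, once the ring is closed?

A: The step has a reaction energy of 1.1 kcal/mol in electronic energy between the minima at the two ends of the path at B3LYP-D3(BJ)/def2-SVP in the gas phase. It also shows a reaction energy of -6.7 kcal/mol in electronic energy between the minima at the two ends of the path at ωB97M-V/def2-TZVP//B3LYP-D3(BJ)/def2-SVP in the gas phase.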